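`N(C(c1[cH:3][c:1]([NH:6][C:7](=[O:4])[c:9]2[cH:8]ccc[n:2]2)c[nH]1)=O)CC(O)=O`

The part that moves is the amide link C7-N6, which ties a pyridine ring, through carbonyl C7, to a pyrrole ring at N6, in this molecule: `N(C(c1[cH:3][c:1]([NH:6][C:7](=[O:4])[c:9]2[cH:8]ccc[n:2]2)c[nH]1)=O)CC(O)=O`

What happens here is a rotation around the bond from carbon to nitrogen of an N-aryl amide. On the pyridine side, C9 carries the carbonyl and stands beside ring nitrogen N2, with C8 on its other flank. On the pyrrole side, C1 carries N6 and neighbours C3, and the carbon past C3 holds another amide, leading to a glycine tail that ends in a carboxylic acid. That tail takes no part in this motion, and the amide nitrogen keeps its hydrogen, H6, throughout. In the starting form H6 stands on the side of O4, and in the final form C1 does. The source of both energies and geometries is the neural network potential OrbMol v2.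

The forecaster had only the drawing and the motion to go on. The reasoning began at the saddle, placed where the nitrogen lone pair turned out of line with the carbonyl and the partial double-bond character of the link gave way. The start looked like the strained, less favoured amide form, with the rings crowded together. The end looked like the normal arrangement for a secondary amide, with H6 able to reach N2 in a short internal hydrogen bond and the electron-rich C1 sitting comfortably near O4. Those gains together promised a clearly downhill step. The climb from the stable end was judged substantial, eased by the aryl group competing for the lone pair but made harder by the lost hydrogen bond, and the climb from the strained start was put well below it. At the saddle, C7-N6 was pictured stretching toward a plain single bond between a carbonyl carbon and a pyramidal nitrogen.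

Now for the calculation. Barriers start from the first minimum, as gas-phase electronic energy. The path passes over a saddle point 16.5 kcal/mol above the start. The barrier is that of a single initial conformer. For the barrier the guess was 12.0 kcal/mol, 4.5 kcal/mol too low. The step ends 9.0 kcal/mol below its start, and the profile also holds a barrier of 25.5 kcal/mol for the way back. The forecast of -8.0 kcal/mol for the end minus the start came out 1.0 kcal/mol too high.

Turn next to the geometry, beginning with the moving link. C7-N6 is 1.36 Å in the starting form, 1.43 Å at the top of the barrier and 1.35 Å in the final form. For the axis at the saddle point the forecast came to 1.44 Å, 0.01 Å too long. In the starting form C7-O4 is 1.22 Å, at the top of the barrier 1.21 Å, in the final form 1.22 Å. The turn itself reads off the angles around the link. The dihedral angle O4-C7-N6-H6 is about 0° in the starting form, 66° at the top of the barrier and about 180° in the final form. The torsion O4-C7-N6-C1 is about -165° in the starting form, -60° at the top of the barrier and about 0° in the final form. At the top of the barrier H6 and C1 straddle the carbonyl plane and lean toward O4. At the top of the barrier the angle sum at N6 comes to about 335°; it is 358° in the starting form and 360° in the final form.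

The rings take part in the story too. The group joined through C1-N6 turns as well. At the top of the barrier the twist about C1-N6 (zero when flat) comes to about 50°; it is about 70° in the starting form and about 0° in the final form. The departure from flat about C7-C9 reads about 5° at the top of the barrier, against about 35° in the starting form and about 0° in the final form. The potential stands in for ωB97M-V/def2-TZVPD. The last reading is the contact the forecaster leaned on, between the amide hydrogen and the pyridine ring. The distance H6···N2 goes from 3.9 Å in the starting form to 3.4 Å at the top of the barrier and to 2.2 Å in the final form. Only one of the two paths over the top was followed.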